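Which bonds have to be made and broken in `O=C1CC[N+:4](=[CH2:1])[N-:3]1.C[Se][CH:5]=[CH2:9]>>C[Se][C@@H:5]1[CH2:1][N:4]2CCC(=O)[N:3]2[CH2:9]1`?

As drawn, from left to right, this step is a 1,3-dipolar cycloaddition of an azomethine imine to an alkene. C1-C5 forms and N3-C9 forms. C1-N4 drops to a single bond, and C5-C9 drops to a single bond.

What sits at the reacting atoms of the azomethine imine? C1 is a methylene end, double-bonded to N4, which bears the formal positive charge. N3 bears the formal negative charge and is joined to N4 and to a carbonyl carbon. Both nitrogens belong to a five-membered ring, which runs from that carbonyl carbon through two methylene groups to N4; C1 stands outside it.

What sits at the reacting atoms of the alkene? C5 carries the methylseleno group and one hydrogen, and C9 is a methylene end.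

What does the product look like? C5, C1, N4, N3 and C9 make up a new five-membered ring, which shares N3 and N4 with the old one. C5 is drawn with a defined configuration. The product carries no formal charge.

A solvent model enters by single points alone, on the geometries optimised in the gas phase; barriers are heights above the separated molecules; the barriers told here are electronic energies, all at B3LYP-D3(BJ)/def2-SVP. This step's barrier stands at 5.2 kcal/mol in the gas phase and at 8.2 kcal/mol in a conductor-like polarizable continuum model of toluene: the change of medium shifts the barrier by +3.0 kcal/mol. Taking the 222 counted steps of the class together, this change of medium moves the barrier by +1.6 kcal/mol in the median; +0.8 kcal/mol to +2.6 kcal/mol covers eight of ten steps; this step is one of the counted; it lies above that span. For a further step that belongs to this class, the estimate of the barrier in the conductor-like model of toluene is the value in the gas phase plus 1.6 kcal/mol, plus or minus 1.0 kcal/mol, the farthest that the span runs from its median; such a margin leaves the continuum model's own error aside; with 1.0 kcal/mol of margin on 1.6 kcal/mol, eight cases of ten share the sign of the shift, while its size runs from +0.8 kcal/mol to +2.6 kcal/mol. For the step at hand, 5.2 kcal/mol plus 1.6 kcal/mol gives 6.8 kcal/mol; computed in the conductor-like model of toluene, the barrier is 8.2 kcal/mol, so that 1.4 kcal/mol lies between the two, outside the margin; with nothing added the gap would be 3.0 kcal/mol.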